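How high is the barrier of the step below, and what number does it take in each kind of energy?

In `c1ccc([N-:5][N+:9]#[CH:4])cc1.CN(C)C(=O)[C:6]#[CH:1]>>CN(C)C(=O)[c:6]1[cH:4][n:9][n:5](-c2ccccc2)[cH:1]1`, the phenyl ring sits on N5, the atom with the formal negative charge, and the neighbouring N9 carries the formal positive charge. N9 is triply bonded to C4, which holds one hydrogen and no other group. In the second molecule the dimethylamide group sits on C6, and C1, at the other end of the triple bond, holds one hydrogen. Two bonds form, C4-C6 and N5-C1. The product contains a five-membered ring with two adjacent nitrogens. The phenyl ring stays on N5 and the dimethylamide group stays on C6.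

The step drawn here, read from left to right, is a 1,3-dipolar cycloaddition of a nitrile imine to an alkyne.

Three questions are open. How high does the saddle point stand above the two molecules apart? Which way does each term beyond the bare electronic energy move that number? What do the treatment of low modes and the standard state do to it?

What follows is electronic energy at ωB97M-V/def2-TZVP on geometries from B3LYP-D3(BJ)/def2-SVP in the gas phase wherever nothing else is named, with each barrier counted from the separated molecules. In the calculation, the saddle point, where the reacting atoms form a ring of five atoms, carries a 5.3 kcal/mol barrier in electronic energy above the separated molecules at ωB97M-V/def2-TZVP//B3LYP-D3(BJ)/def2-SVP in the gas phase.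

Zero-point energy is the vibrational energy that a molecule keeps even at absolute zero. Adding this term gives a 5.8 kcal/mol barrier in electronic energy with zero-point energy above the separated molecules at ωB97M-V/def2-TZVP//B3LYP-D3(BJ)/def2-SVP in the gas phase. Going from electronic energy to electronic energy with zero-point energy at B3LYP-D3(BJ)/def2-SVP in the gas phase moves the barrier, counted from the separated molecules, by 0.5 kcal/mol, which counts as about the same.

Enthalpy is the next kind of energy to consider. Here the step has a 5.7 kcal/mol barrier in enthalpy above the separated molecules at ωB97M-V/def2-TZVP//B3LYP-D3(BJ)/def2-SVP in the gas phase. Going from electronic energy to enthalpy at B3LYP-D3(BJ)/def2-SVP in the gas phase moves the barrier, counted from the separated molecules, by 0.4 kcal/mol, which counts as about the same.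

With harmonic vibrations, the step shows a 17.2 kcal/mol barrier in free energy (harmonic, 1 atm) above the separated molecules at ωB97M-V/def2-TZVP//B3LYP-D3(BJ)/def2-SVP in the gas phase. Going from electronic energy to free energy (harmonic, 1 atm) at B3LYP-D3(BJ)/def2-SVP in the gas phase raises the barrier, counted from the separated molecules, by 11.9 kcal/mol. Turning to the other standard state yields a 15.3 kcal/mol barrier in free energy (harmonic, 1 M) above the separated molecules at ωB97M-V/def2-TZVP//B3LYP-D3(BJ)/def2-SVP in the gas phase.

The low modes remain to be treated. Their treatment after Grimme gives the step a 19.1 kcal/mol barrier in free energy (low modes after Grimme, 1 atm) above the separated molecules at ωB97M-V/def2-TZVP//B3LYP-D3(BJ)/def2-SVP in the gas phase. Going from electronic energy to free energy (low modes after Grimme, 1 atm) at B3LYP-D3(BJ)/def2-SVP in the gas phase raises the barrier, counted from the separated molecules, by 13.8 kcal/mol. The other standard state then brings a 17.2 kcal/mol barrier in free energy (low modes after Grimme, 1 M) above the separated molecules at ωB97M-V/def2-TZVP//B3LYP-D3(BJ)/def2-SVP in the gas phase.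

Where does the step lead? It ends in the ring product.

The step has a -104.0 kcal/mol reaction energy in electronic energy between the minima at the two ends of the path at B3LYP-D3(BJ)/def2-SVP in the gas phase.

The calculation also has a -107.5 kcal/mol reaction energy in electronic energy between the minima at the two ends of the path at ωB97M-V/def2-TZVP//B3LYP-D3(BJ)/def2-SVP in the gas phase.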